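The two reactants are the nitrile `CC[C:7]#[N:3]` and the secondary amine `C[NH:2][CH2:4][CH3:5]`. In the nitrile, C7 carries an ethyl group and is triply bonded to N3. In the amine, N2 carries a hydrogen, a methyl group and an ethyl group; C4 is the methylene carbon of that ethyl group, C5 its methyl carbon, and H5 is one of the hydrogens on C5.

Both channels share two changes as drawn: N2-C7 forms and C4-N2 breaks. They part in what becomes of the ethyl group. In channel 1, written `CC[C:7]#[N:3].C[NH:2][CH2:4][CH3:5]>>[CH2:5]=[CH2:4].CC/[C:7](=[N:3]/[H])[NH:2]C`, C5-H5 breaks and H5-N3 forms, and the products are ethene, `C=C`, and the amidine `[H]/N=C(/CC)NC`. The reacting atoms of channel 1 form a ring of six atoms at the transition state. In channel 2, written `CC[C:7]#[N:3].C[NH:2][CH2:4]C>>CC/[C:7](=[N:3]/[CH2:4]C)[NH:2]C`, C4-N3 forms, and the single product `C[CH2:4]/[N:3]=[C:7](/CC)[NH:2]C` keeps the ethyl group, now on N3. Here the ring of reacting atoms has four members.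

From the structures alone, the forecaster reasoned that the six-membered ring of channel 1 would let the forming and breaking bonds overlap comfortably. It thought that the hydrogen could be handed over along a nearly straight line and that the nitrile nitrogen would be a willing acceptor. For channel 2 the forecaster argued that a saturated carbon would have to be attacked from the side of its departing bond, with poor overlap in a tight four-membered ring. The forecaster expected that channel 1 would have the lower barrier, and it expected a wide gap between the two.

For the energies, the level is B3LYP-D3/TZVP in the gas phase and the energies are given in electronic energy, unless something else is named; a barrier is counted from the separate reactants, each as the data set optimised it on its own. The energies are the RGD1 data set's own, at B3LYP-D3/TZVP; the set assigned each saddle point to its reaction with a trained classifier and reports no path followed from any of them at a DFT level; bond orders and charges are ours, at B3LYP-D3(BJ)/def2-SVP on the data set's geometries. On the ranking of the two barriers, the blind forecast that channel 1 would have the lower barrier holds: the barrier in electronic energy at B3LYP-D3/TZVP in the gas phase (above the separate reactants, each as the data set optimised it on its own) on channel 2, 77.0 kcal/mol, is higher than that on channel 1, 68.2 kcal/mol. The blind forecast of 20.0 kcal/mol for the gap by which channel 1 would lie below the other, both barriers taken in electronic energy at B3LYP-D3/TZVP in the gas phase (above the separate reactants, each as the data set optimised it on its own), came out 11.2 kcal/mol too large.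

The geometry of each saddle point comes next. The optimised structure has lengths of 1.56 Å for N2-C7 and 1.29 Å for H5-N3 and 1.42 Å for C5-H5 and 1.77 Å for C4-N2 at the transition state of channel 1. The four-membered ring shows lengths of 1.51 Å for N2-C7 and 2.36 Å for C4-N3 and 2.12 Å for C4-N2 at the transition state of channel 2. Within that ring, C4-N2 at the transition state of channel 2, 2.12 Å, is shorter than C4-N3, 2.36 Å.

How far each bond has changed needs a definition: bond orders are Wiberg bond orders in the IAO basis, at B3LYP-D3(BJ)/def2-SVP on the data set's geometries. For the bonds to the migrating hydrogen, H5-N3 stands at 51% of its change in bond order at the transition state of channel 1, and C5-H5 stands at 56% of its change in bond order. For the two bonds at N2, N2-C7 stands at 70% of its change in bond order, and C4-N2 stands at 36% of its change in bond order. Of this pair, N2-C7 is further along than C4-N2 at the transition state of channel 1. In the other ring, N2-C7 stands at 80% of its change in bond order at the transition state of channel 2, and C4-N2 stands at 58% of its change in bond order. For the new bond to the ethyl carbon, C4-N3 stands at 38% of its change in bond order. Around C4, C4-N2 is further along than C4-N3 at the transition state of channel 2. On the position of the saddle points, the transition state is central in both channels.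

The verdict on the fork is that channel 1 has the lower barrier of the two channels told here. As computed, the barrier in electronic energy at B3LYP-D3/TZVP in the gas phase (above the separate reactants, each as the data set optimised it on its own) of channel 2 lies 8.8 kcal/mol above that of channel 1. The product sides can be set side by side as well: the reaction energy in electronic energy at B3LYP-D3/TZVP in the gas phase (between the molecules of the two sides, each as the data set optimised it on its own) on channel 2, -10.0 kcal/mol, is lower than that on channel 1, 6.6 kcal/mol.

One forming bond is common to both channels and can be compared directly. In length, N2-C7 at the transition state of channel 1, 1.56 Å, is longer than that bond at the transition state of channel 2, 1.51 Å. In bond order, the share of its change in bond order that N2-C7 has made at the transition state of channel 2, 80%, is larger than that at the transition state of channel 1, 70%. How does the barrier go with the share of N2-C7? In this pair the lower barrier in electronic energy at B3LYP-D3/TZVP in the gas phase goes with the smaller share of its change in bond order that N2-C7 has made at the transition state.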